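On seeing `C1C[C@@H]([N:5](C)CCC[CH2:3][Br:4])[C@@](CN1c1c(F)cc2c(=O)c(C(=O)O)cn(c2c1OC)C1CC1)(CC)C>>O(C)c1c(N2C[C@]([C@@H](CC2)[N+:5]2(C)[CH2:3]CCC2)(CC)C)c(cc2c(c(cn(C3CC3)c21)C(O)=O)=O)F.[Br-:4]`, the forecaster thought of the lone pair of N5. What happens here is a displacement of bromide by an amine of the same chain, which closes a ring. In the reactant, N5 carries a methyl group, a ring carbon and a four-carbon chain whose terminal carbon C3 bears Br4. In the product, N5 carries a formal positive charge and belongs to a five-membered ring, and Br4 stands apart as bromide. N5-C3 forms and C3-Br4 breaks.

The forecaster reasoned that the lone pair would attack C3 from the back and expel bromide. A neutral molecule should become a charge-separated pair of ions. The forecaster argued that nothing in the gas phase would stabilise the developing charges, so the barrier should go up. The forecaster judged bromide a good leaving group and C3 an unhindered primary carbon. It reasoned that the four-carbon tether would place N5 well for ring closure. The forecaster expected some cost from a nitrogen, carbon and bromine arrangement bent away from linear. It reasoned that the quaternary centre near N5 would also cost something. The forecaster concluded with a figure for the free energy barrier that weighed these points against one another. At the transition state, C3-Br4 should be stretched, since bromide would have to take up much of the negative charge. The forecaster also expected N5-C3 to be fairly advanced there.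

The source of energies and structures is OrbMol v2, which is a neural network potential. Energies are gas-phase free energy (low modes after Grimme, 298 K, 1 atm), counted from the minimum on the reactant side. The ring closure comes with a 28.8 kcal/mol barrier. The blind forecast of 25.0 kcal/mol for the barrier lay 3.8 kcal/mol too low. The step carries a 3.0 kcal/mol reaction energy, between the two end minima, where the products remain together as an ion pair. The barrier is that of a single initial conformer.

The geometry of the leaving group comes next. The optimised reactant has C3-Br4 measuring 1.95 Å at the path's reactant end, and the saddle point shows C3-Br4 of length 2.52 Å in the transition structure. The guess of 2.55 Å for C3-Br4 was 0.03 Å too long. GFN2-xTB supplied the Wiberg bond orders. On that scale, the saddle point has a bond order of 0.53 for C3-Br4 at the saddle and a bond order of 0.35 for N5-C3.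

The remaining question concerns the new bond to nitrogen. The product has N5-C3 measuring 1.52 Å at the product end, and the calculation places N5-C3 measuring 2.03 Å at the saddle point. The guess of 2.10 Å for N5-C3 ended up 0.07 Å too long. The potential was fitted to ωB97M-V/def2-TZVPD. The uphill reaction energy belongs to the gas phase. A polar solvent stabilises the ammonium and bromide ions, and there such a ring closure runs downhill.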